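A: In `C[C@H:6]1[CH:9]=[C:5](OC(F)(F)F)[CH2:3][C:4](=O)[O:7]1>>C/[CH:6]=[CH:9]\[C:5](OC(F)(F)F)=[CH2:3].O=[C:4]=[O:7]` two bonds have to break, C3-C4 and C6-O7, and no bond forms between atoms that were apart.

B: Where do those two bonds sit in the reactant?

A: The reactant `C[C@H:6]1[CH:9]=[C:5](OC(F)(F)F)[CH2:3][C:4](=O)[O:7]1` is a ring of six atoms, and both bonds belong to it. Going round, the ring runs O7, C4, C3, C5, C9, C6 and back to O7. C4 is the carbonyl carbon and O7 is the ring oxygen bonded to it, so the ring is a lactone.

B: And the substituents?

A: C6 carries the methyl group and one hydrogen, and it is the stereocentre of the ring. C5 carries the trifluoromethoxy group and is doubly bonded to C9, which bears one hydrogen. C3 is a methylene group between C4 and C5.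

B: Cut C3-C4 and C6-O7 on the drawing. What comes away?

A: C4 comes away with O7 and its carbonyl oxygen as carbon dioxide, `O=[C:4]=[O:7]`. O7-C4 rises to a double bond.

B: That leaves the chain C3, C5, C9, C6. How do its bonds have to change?

A: C3-C5 rises to a double bond, C9-C6 rises to a double bond, and C5-C9 drops to a single bond. The chain ends up as the diene `[CH2:3]=[C:5](/[CH:9]=[CH:6]\C)OC(F)(F)F`, with C3 as a methylene end and the trifluoromethoxy group still on C5.

B: What happens to the stereocentre?

A: It is gone. C6 now bears one hydrogen, the methyl group and a double bond to C9, drawn with the methyl group and C5 cis.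

B: So the count is six bonds: two break and four change order. How high is the barrier for this step?

A: Each number in a solvent rests on single points at the gas-phase geometries, in electronic energy at B3LYP-D3(BJ)/def2-SVP, and is set against the gas phase; the barrier is counted from the minimum at the reactant end of the path; up to 0.5 kcal/mol counts as about the same.

A: The calculation gives this step a barrier of 40.2 kcal/mol in the gas phase.

B: With the conductor-like model, acetonitrile lowers the barrier by 3.2 kcal/mol; toluene lowers it by 1.6 kcal/mol.

A: With SMD, acetonitrile lowers the barrier by 2.4 kcal/mol; toluene lowers it by 1.0 kcal/mol.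

B: For acetonitrile SMD leaves the barrier 0.8 kcal/mol above the conductor-like model's, the larger of the two gaps between the models.

A: The charges are IAO charges.

B: The labelled atoms are C3, C4, C5, C6, O7 and C9: C3-C4 and C6-O7 break, C3-C5, C9-C6 and O7-C4 rise to double bonds, and C5-C9 drops to a single bond.

A: Signs aside, the labelled atoms bear 0.25 e more charge at the transition state than at the reactant end of the path.

B: In every 100 of the 2,962 steps computed alike whose labelled atoms bear over 0.10 e more charge, signs aside, at the transition state, acetonitrile in the conductor-like model lowers the barrier in 71, raises it in 9 and leaves it about the same in 20: this step belongs to the 71 with the lower barrier; in SMD acetonitrile lowers this step's barrier.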